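Take the two starting materials as drawn, `C[S:3][O:5][C:8]1([C:9]#[C:1]c2c(F)c(F)c(F)c(F)c2F)CCC1` and `C[S:3][O:5][C:8]1([C:9]#[C:1]C(F)(F)F)CCC1`. In both, C8 is a carbon of a four-membered ring, and it carries O5 and the alkyne. O5 is bonded to S3, and S3 carries a methyl group. The alkyne runs from C9, next to the ring, out to C1. All of this is common to the two molecules. The one change sits on C1, which bears a pentafluorophenyl group in one member and a trifluoromethyl group in the other.

The reaction of the first member is drawn as `C[S:3][O:5][C:8]1([C:9]#[C:1]c2c(F)c(F)c(F)c(F)c2F)CCC1>>C[S@@:3](=[O:5])[C:1](c1c(F)c(F)c(F)c(F)c1F)=[C:9]=[C:8]1CCC1`, and the second is drawn the same way. C1-S3 forms and C8-O5 breaks. C9-C8 rises to a double bond, O5-S3 rises to a double bond, and C1-C9 drops from a triple to a double bond. The varied group therefore stands on an atom that gains a bond, and the product is an allene with sulfur on its far end.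

From the structures alone, one would expect either group to make C1 a willing partner for sulfur. The forecaster reasoned that the trifluoromethyl group would pull only through its single bonds and would offer no pi system to spread out charge gathering on C1. It argued that the pentafluorophenyl ring would conjugate with the developing allene and would delocalise that charge. The forecaster concluded that the pentafluorophenyl member would have the lower barrier, and it guessed a size for the gap.

What follows is electronic energy at ωB97M-V/def2-TZVP on geometries from B3LYP-D3(BJ)/def2-SVP in the gas phase, with each barrier counted from the minimum at the reactant end of the path, wherever nothing else is named. The blind forecast that the pentafluorophenyl member would have the lower barrier does not hold: the barrier in electronic energy above the minimum at the reactant end of the path at ωB97M-V/def2-TZVP//B3LYP-D3(BJ)/def2-SVP in the gas phase for the trifluoromethyl member, 16.0 kcal/mol, is lower than that for the pentafluorophenyl member, 24.6 kcal/mol. On the size of the gap, the blind forecast of 2.0 kcal/mol for the gap by which the pentafluorophenyl member would lie below the other, both barriers taken in electronic energy above the minimum at the reactant end of the path at ωB97M-V/def2-TZVP//B3LYP-D3(BJ)/def2-SVP in the gas phase, came out 10.6 kcal/mol too large. Going from one member to the other, the barrier in electronic energy above the minimum at the reactant end of the path at ωB97M-V/def2-TZVP//B3LYP-D3(BJ)/def2-SVP in the gas phase of the trifluoromethyl member lies 8.6 kcal/mol below that of the pentafluorophenyl member.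

Now the two transition states, where the charges are IAO charges and the bond orders are of Wiberg's kind, in the IAO basis, at B3LYP-D3(BJ)/def2-SVP. The varied group stands on C1. The bond to ask about next is therefore the new one at that carbon. The share of its change in bond order that C1-S3 has made at the transition state of the pentafluorophenyl member, 54%, is smaller than that at the transition state of the trifluoromethyl member, 75%. The other drawn change is the breaking bond at the ring. The share of its change in bond order that C8-O5 has made at the transition state of the trifluoromethyl member, 43%, is smaller than that at the transition state of the pentafluorophenyl member, 53%. Within each member, at the transition state of the pentafluorophenyl member, C1-S3 and C8-O5 are about equally far along. For the other, at the transition state of the trifluoromethyl member, C8-O5 is less advanced than C1-S3. Along the path, the transition state is central in both members. At the far end of the step, the reaction energy in electronic energy between the minima at the two ends of the path at ωB97M-V/def2-TZVP//B3LYP-D3(BJ)/def2-SVP in the gas phase for the pentafluorophenyl member, 5.0 kcal/mol, is higher than that for the trifluoromethyl member, -2.3 kcal/mol.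

Next come the charges on the reacting atoms. On C1, the carbon bearing the varied group, the charge on C1 at the transition state of the pentafluorophenyl member, -0.10 e, is more positive than that at the transition state of the trifluoromethyl member, -0.21 e. At the ring, the charge on C8 at the transition state of the pentafluorophenyl member, 0.15 e, is more negative than that at the transition state of the trifluoromethyl member, 0.18 e. On the oxygen, the charge on O5 at the transition state of the pentafluorophenyl member, -0.67 e, and that at the transition state of the trifluoromethyl member, -0.65 e, are about the same. On the sulfur, the charge on S3 at the transition state of the trifluoromethyl member, 0.80 e, is more positive than that at the transition state of the pentafluorophenyl member, 0.71 e.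

Does the charge on S3 at the transition state go along with the barrier here?

In this pair the lower barrier in electronic energy above the minimum at the reactant end of the path at ωB97M-V/def2-TZVP//B3LYP-D3(BJ)/def2-SVP in the gas phase goes with the more positive charge on S3 at the transition state. By experiment this kind of rearrangement runs downhill, even where a calculation makes it uphill: in solution, propargylic sulfenates as a rule turn wholly into the allenyl sulfoxides.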